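`N#CC[C:6]1=[CH:5][CH2:3][O:7][S@:1](=O)[CH2:2]1`

C2-S1 and C3-O7 are the two bonds that have to break in `N#CC[C:6]1=[CH:5][CH2:3][O:7][S@:1](=O)[CH2:2]1>>N#CC[C:6]([CH:5]=[CH2:3])=[CH2:2].O=[S:1]=[O:7]`. The step drawn here, read from left to right, is a retro-hetero-Diels-Alder loss of sulfur dioxide from a sultine to a diene. The left side is one molecule, `N#CC[C:6]1=[CH:5][CH2:3][O:7][S@:1](=O)[CH2:2]1`, a six-membered ring made up of S1, C2, C6, C5, C3 and O7. The ring holds one carbon-carbon double bond, C6-C5. S1 also carries a second oxygen, double-bonded and no member of the ring, and S1 is a stereocentre as drawn. C2 and C3 are both methylene carbons: C2 links the ring carbons to S1, and C3 links them to O7. C5 carries one hydrogen, and C6 carries the cyanomethyl group. The right side is two molecules. One is the open-chain diene `[CH2:3]=[CH:5][C:6](=[CH2:2])CC#N`, with C2, C6, C5 and C3 in a row, methylene ends at C2 and C3, and the cyanomethyl group on C6. The other is sulfur dioxide `O=[S:1]=[O:7]`, which has no stereocentre. C2-C6 rises to a double bond, and so does C5-C3. C6-C5 drops to a single bond. O7-S1 rises to a double bond. No pair of atoms that stands apart on the left side is bonded on the right. One set of geometries, optimised at B3LYP-D3(BJ)/def2-SVP, serves both levels; the comparison is of electronic energies in the gas phase; by reaction energy is meant the difference between the separate, relaxed molecules of the two sides. This step's reaction energy is 14.7 kcal/mol at B3LYP-D3(BJ)/def2-SVP and 4.6 kcal/mol at B3LYP-D3(BJ)/def2-TZVP: the reaction energy shifts by -10.1 kcal/mol. For this class (326 counted steps), the shift has its median at -10.8 kcal/mol; -11.6 kcal/mol to -10.1 kcal/mol holds eight of ten; among those counted, this step lies at the upper end of that span. Given a further step of the class, the class's rule gives that step's reaction energy at B3LYP-D3(BJ)/def2-TZVP as the one at B3LYP-D3(BJ)/def2-SVP less 10.8 kcal/mol, allowing 0.8 kcal/mol (how far that span reaches from its median); the margin is on the shift between the two levels alone, not on how accurate either level is. Applied to this step, the rule turns 14.7 kcal/mol into 3.9 kcal/mol (less 10.8 kcal/mol), where B3LYP-D3(BJ)/def2-TZVP gives 4.6 kcal/mol; the two values lie 0.7 kcal/mol apart, inside the margin.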